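In the reaction `O=CC1C[CH2:9][CH2:4][NH:5]1>>[H]/[C-:4]=[NH+:5]/C(C=O)C[CH3:9]`, three reacting atoms stand in a row in the ring: the nitrogen N5, the methylene carbon C4 bonded to it, and the methylene carbon C9 bonded to C4. This step is classed by the bonds that change in it: a carbon-hydrogen bond forms, a carbon-carbon bond breaks, a carbon-hydrogen bond breaks and a carbon-nitrogen single bond becomes a double bond; the other members are steps that start from one molecule, taken from two public data sets and computed anew, that share this pattern. In the steps of one class the same bonds change and the same ones share an atom; the members have at most 10 non-hydrogen atoms. The reactant is a pyrrolidine aldehyde, a saturated ring of four carbons and one nitrogen. N5 bears one hydrogen, and its other ring neighbour is the carbon that carries the formyl group. C4 bears H4 and one further hydrogen. C9 bears two hydrogens, and its other ring neighbour is the remaining methylene. Between the two structures, C4-H4 breaks and C9-H4 forms. C4-C9 breaks in the same step, and this opens the ring. C4-N5 rises to a double bond. The transition state contains a three-membered ring of C4, C9 and H4, with N5 outside it. The product is an open-chain isomer of the reactant. C9 has become the methyl end of an ethyl group on the carbon that carries the formyl group. C4 bears one hydrogen and a formal negative charge, and N5 bears one hydrogen and a formal positive charge. One level throughout, B3LYP-D3(BJ)/def2-SVP, geometries and harmonic frequencies included; 298.15 K, an ideal gas at 1 atm; in this class one molecule passes through the saddle point; each barrier is taken from the minimum at the reactant end of the path. The Gibbs free energy of activation is the electronic barrier plus the changes in zero-point energy and thermal enthalpy, plus the entropy term, which is minus the temperature times the change in entropy. In electronic energy the barrier is 71.1 kcal/mol, in free energy 66.5 kcal/mol: this step's correction comes to -4.6 kcal/mol. The class is counted over 89 steps: their median correction is -5.5 kcal/mol, and four in five of them fall between -6.4 kcal/mol and -4.3 kcal/mol; the step told here lies inside that range. For a further step of the class: its electronic barrier less 5.5 kcal/mol, margin 1.2 kcal/mol: enough in at least four of five counted steps. Applied here the rule yields 65.6 kcal/mol, the calculation 66.5 kcal/mol; that leaves 0.9 kcal/mol, which is inside the margin. This step's electronic barrier is better taken from ωB97M-V/def2-TZVP, which on the same geometries gives 79.4 kcal/mol.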